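The bonds to settle in `F[B-:4](F)([CH2:6][CH:3]=[CH2:9])[N+:8](Cc1ccccc1Cl)=[CH2:2]>>F[B:4](F)[N:8](Cc1ccccc1Cl)[CH2:2][CH2:9][CH:3]=[CH2:6]`: C9-C2 forms, C6-B4 breaks. As drawn, from left to right, this step is a transfer of the allyl group from boron to the imine carbon within the adduct of an allylborane with an imine, over a ring of six, giving an aminoborane.

Reading the left side: B4 carries two fluorines, N8 and the three-carbon chain through C6, with a formal minus charge on B4 and a formal plus charge on N8. N8 also holds a benzyl group with a chlorine on its ring, and N8 is double-bonded to C2. C6 is joined to C3, and C3 is double-bonded to C9, so the end carbon C9 is the one that has to reach C2. On the right side, C3-C6 rises to a double bond, C9-C3 drops to a single bond and N8-C2 drops to a single bond. The formal charges are gone there. At the transition state the reacting atoms form a ring of six, and its shape is a boat.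

Open questions for myself: how high is that saddle point? When I write "the barrier", which number do I mean? What happens to the number as I go from one kind of energy to the next? And where does the step end up?

Start with the bare number. The setting, unless another is named: electronic energy, ωB97M-V/def2-TZVP//B3LYP-D3(BJ)/def2-SVP, the gas phase, with a barrier measured from the reactant at its lowest located minimum. For this step the calculation lands on a 15.5 kcal/mol barrier in electronic energy above the reactant at its lowest located minimum at ωB97M-V/def2-TZVP//B3LYP-D3(BJ)/def2-SVP in the gas phase.

Zero-point energy is the vibrational energy a molecule keeps even in its lowest vibrational state, at a minimum and at a saddle point alike. Including it, the step has a 15.7 kcal/mol barrier in electronic energy with zero-point energy above the reactant at its lowest located minimum at ωB97M-V/def2-TZVP//B3LYP-D3(BJ)/def2-SVP in the gas phase. Going from electronic energy to electronic energy with zero-point energy at B3LYP-D3(BJ)/def2-SVP in the gas phase moves the barrier, counted from the reactant at its lowest located minimum, by 0.2 kcal/mol: the two values count as about the same.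

Enthalpy comes next, and the step shows a 14.9 kcal/mol barrier in enthalpy above the reactant at its lowest located minimum at ωB97M-V/def2-TZVP//B3LYP-D3(BJ)/def2-SVP in the gas phase. Going from electronic energy to enthalpy at B3LYP-D3(BJ)/def2-SVP in the gas phase moves the barrier, counted from the reactant at its lowest located minimum, by 0.6 kcal/mol: the two values count as about the same.

Now free energy in the harmonic treatment: the same saddle point carries a 17.3 kcal/mol barrier in free energy (harmonic, 1 atm) above the reactant at its lowest located minimum at ωB97M-V/def2-TZVP//B3LYP-D3(BJ)/def2-SVP in the gas phase. Going from electronic energy to free energy (harmonic, 1 atm) at B3LYP-D3(BJ)/def2-SVP in the gas phase raises the barrier, counted from the reactant at its lowest located minimum, by 1.8 kcal/mol.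

With the low modes handled after Grimme, the step has a 16.8 kcal/mol barrier in free energy (low modes after Grimme, 1 atm) above the reactant at its lowest located minimum at ωB97M-V/def2-TZVP//B3LYP-D3(BJ)/def2-SVP in the gas phase. Going from electronic energy to free energy (low modes after Grimme, 1 atm) at B3LYP-D3(BJ)/def2-SVP in the gas phase raises the barrier, counted from the reactant at its lowest located minimum, by 1.3 kcal/mol.

The last thing to vary is the standard state. In the harmonic treatment the step carries a 17.3 kcal/mol barrier in free energy (harmonic, 1 M) above the reactant at its lowest located minimum at ωB97M-V/def2-TZVP//B3LYP-D3(BJ)/def2-SVP in the gas phase. With the low modes after Grimme, the step has a 16.8 kcal/mol barrier in free energy (low modes after Grimme, 1 M) above the reactant at its lowest located minimum at ωB97M-V/def2-TZVP//B3LYP-D3(BJ)/def2-SVP in the gas phase.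

Where does the step lead? The path shows a -25.4 kcal/mol reaction energy in electronic energy between the minima at the two ends of the path at B3LYP-D3(BJ)/def2-SVP in the gas phase. The path has a -25.7 kcal/mol reaction energy in electronic energy between the minima at the two ends of the path at ωB97M-V/def2-TZVP//B3LYP-D3(BJ)/def2-SVP in the gas phase.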